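`C=C[CH:7]=[C:4]=O.C[C:9]1=[CH:5]C1`

Two bonds have to be made: C7-C9 forms and C4-C5 forms. No bond breaks outright. I start from the two molecules, `C=C[CH:7]=[C:4]=O` and `C[C:9]1=[CH:5]C1`. In the open-chain molecule, C4 carries the oxygen and is double-bonded to C7. C7 also holds the vinyl group. In the cyclic molecule, C5 and C9 share the double bond of a three-membered ring, and C9 bears the methyl group.

Now I join them. C7 goes to C9, C4 goes to C5. C7-C4 drops to a single bond. C5-C9 drops to a single bond. That closes a four-membered ring of C7, C4, C5 and C9, and the small ring stays attached along one edge of it. I write the result as `C=C[C@H:7]1[C:4](=O)[C@H:5]2C[C@@:9]12C`. The carbonyl group stays on C4. The vinyl group stays on C7, untouched.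

The saddle point and the minima on both sides were optimised at B3LYP-D3(BJ)/def2-SVP. Every other level is a single point on those structures. What do I want to learn? How high is the barrier? And how does its value differ when I go from the geometry's own level to each of the four others?

One convention before any value: energies are given in electronic energy at B3LYP-D3(BJ)/def2-SVP in the gas phase, unless something else is named, and a barrier is counted from the separated molecules.

I take the shifts before the barriers. I begin by leaving out the correction term: in electronic energy in the gas phase, the change from B3LYP-D3(BJ)/def2-SVP to B3LYP/def2-SVP//B3LYP-D3(BJ)/def2-SVP raises the barrier, counted from the separated molecules, by 5.4 kcal/mol. Next I take another level: in electronic energy in the gas phase, the change from B3LYP-D3(BJ)/def2-SVP to M06-2X/6-311+G(d,p)//B3LYP-D3(BJ)/def2-SVP raises the barrier, counted from the separated molecules, by 4.9 kcal/mol. Then the third: in electronic energy in the gas phase, the change from B3LYP-D3(BJ)/def2-SVP to PBE0-D3(BJ)/def2-TZVP//B3LYP-D3(BJ)/def2-SVP moves the barrier, counted from the separated molecules, by 0.7 kcal/mol, which counts as about the same. And the fourth: in electronic energy in the gas phase, the change from B3LYP-D3(BJ)/def2-SVP to ωB97M-V/def2-TZVP//B3LYP-D3(BJ)/def2-SVP raises the barrier, counted from the separated molecules, by 6.0 kcal/mol.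

Now the barriers themselves, in the same order of levels. Keeping the structures of the saddle point and of the minima on both sides as B3LYP-D3(BJ)/def2-SVP gave them, the barrier in electronic energy above the separated molecules in the gas phase is 7.6 kcal/mol at B3LYP-D3(BJ)/def2-SVP, 13.0 kcal/mol at B3LYP/def2-SVP, 12.4 kcal/mol at M06-2X/6-311+G(d,p), 6.9 kcal/mol at PBE0-D3(BJ)/def2-TZVP and 13.6 kcal/mol at ωB97M-V/def2-TZVP.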